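The bonds to be made and broken can be read from the labelled reaction `c1(C#N)c2c(c(nc1OC)C)[C:1](=[CH2:6])N(Cc1ccc(OC)cc1)C=N2.C[C:3](C)C>>N1([C:1]([CH2:6][C:3](C)(C)C)c2c(N=C1)c(C#N)c(nc2C)OC)Cc1ccc(cc1)OC`. C6-C3 forms, C6-C1 drops to a single bond, and no bond breaks as drawn. As drawn, the step is an attack of a carbon radical at the unsubstituted end of a vinyl arene. The substrate holds two fused six-membered rings, one of them a pyridine ring that bears a cyano, a methoxy and a methyl group. In the substrate, C6 is a terminal methylene carbon with two hydrogens. C1, its partner in the double bond, is a ring atom bonded to a nitrogen that carries the methoxybenzyl group and to a carbon of the pyridine ring. In the tert-butyl radical, C3 carries three methyl groups and the unpaired electron. In the product as drawn, the radical centre is C1, and C6 is a methylene group linking C1 to the new tert-butyl group. How long is the forming bond at the transition state, and how far has C6-C1 stretched there? The substrate shows a C6-C1 length of 1.34 Å at the path's start. The saddle point has C6-C3 of length 2.35 Å at the saddle and C6-C1 measuring 1.36 Å in the transition structure. The product has C6-C3 of length 1.56 Å at the path's end and C6-C1 measuring 1.50 Å at the product end. How large is the barrier, and where does the step finish? Barriers start from the partners' complex, as gas-phase free energy (1 atm, 298 K, Grimme's treatment of low modes). The origin of both energies and geometries is OrbMol v2, a neural network potential. The computation gives a barrier of 7.7 kcal/mol. Next comes a reaction energy of -22.8 kcal/mol between the two end minima. The barrier is counted from a single arrangement and conformer of the partners, and a lower one is not ruled out. The potential aims to copy ωB97M-V with def2-TZVPD.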